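`CC[N+:8](=[CH2:4])[O-:6].O=C(C(F)(F)F)[CH:7]=[CH2:2]`

Take the two molecules as drawn, and you find an ethyl group on N8 of the nitrone and a trifluoroacetyl group on C7 of the alkene: `CC[N+:8](=[CH2:4])[O-:6].O=C(C(F)(F)F)[CH:7]=[CH2:2]>>CC[N:8]1[CH2:4][CH2:2][C@H:7](C(=O)C(F)(F)F)[O:6]1`. As drawn, from left to right, this step is a 1,3-dipolar cycloaddition of a nitrone to an alkene. What stands on the left-hand side? In the nitrone, N8 is the middle atom, with a double bond to the methylene carbon C4 and a single bond to O6; N8 carries a formal plus charge and O6 a formal minus charge. The alkene has a methylene end, C2, joined by a double bond to C7, which also bears one hydrogen. And the right-hand side? You have one neutral molecule with a ring of five atoms: N8, C4, C2, C7 and O6. Which bonds are new? C4-C2 forms between the two methylene carbons, and O6-C7 forms between the oxygen of the nitrone and the substituted alkene carbon. Which bonds are lost? The double bond C4-N8 drops to a single bond. The double bond C2-C7 drops to a single bond as well. The formal charges on N8 and O6 are gone from the drawing. C7 is now a stereocentre, drawn with one definite configuration.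

Electronic energies in the gas phase are used throughout; by reaction energy is meant the difference between the separate, relaxed molecules of the two sides; the geometries come from B3LYP-D3(BJ)/def2-SVP and stay the same at both levels. This step's reaction energy is -29.5 kcal/mol at B3LYP-D3(BJ)/def2-SVP and -32.2 kcal/mol at ωB97M-V/def2-TZVP, a shift of -2.7 kcal/mol. In this class, with 482 steps counted, the shift has its median at -3.8 kcal/mol; -6.0 kcal/mol to -2.4 kcal/mol holds eight of ten; among those counted, this step lies inside that span. For a further step in this class, take 3.8 kcal/mol off its reaction energy at B3LYP-D3(BJ)/def2-SVP to estimate the one at ωB97M-V/def2-TZVP; 2.2 kcal/mol is the margin (how far that span reaches from its median); what the margin covers is the shift's spread among the counted steps, not the error of either level. For this step the rule yields -29.5 kcal/mol less 3.8 kcal/mol, that is -33.3 kcal/mol; the calculation at ωB97M-V/def2-TZVP has -32.2 kcal/mol; the two values lie 1.1 kcal/mol apart, inside the margin.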